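Let us put the two structures side by side on the board. On the left we have `C=[C:4](C)[O:6][NH:2][N:9]=[O:5]`, on the right `C=[C:4](C)[N+:9](=[O:5])[NH:2][O-:6]`. We read the left one along its chain: C4 is the substituted carbon of the propenyl unit, it is bonded to O6, O6 to N2, N2 to N9, and N9 carries O5 through a double bond. On the right, C4 is bonded to N9, which now bears a formal positive charge, and O6 hangs on N2 alone with a formal negative charge. So C4-O6 breaks and C4-N9 forms. The carbon walks from one end of the O6, N2, N9 chain to the other, and the reacting atoms C4, O6, N2 and N9 form a ring of four atoms at the transition state.

Before we look at this case's own saddle point, we ask what its relatives tell us. What makes them one class, and how many of them do we have?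

The class is defined by the bonds that form, break and change their bond order (C4-N9 forms, C4-O6 breaks, and N9-O5 and N2-O6 change their bond order), by one reactant molecule and by the RGD1 data set, computed anew at B3LYP-D3(BJ)/def2-SVP; nothing else is shared by rule. The numbers of the class are counted over the 32 reactions of this class from the RGD1 data set that we have computed anew, each with a path of our own that joins its two ends.

We begin with geometry. How long is the new bond at those saddle points? The count over these reactions yields a median C4-N9 length of 1.66 Å at the transition states of the class, framed by a 10th-percentile C4-N9 length of 1.55 Å and a 90th-percentile C4-N9 length of 1.98 Å. For the bond that goes, we have a 10th-percentile C4-O6 length of 1.65 Å.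

What does that give for our molecule? For the forming bond, the class card's estimate of 1.61 Å for C4-N9 at the transition state, made without this reaction, came out 0.37 Å too short. For the breaking bond, the class card's estimate of 1.71 Å for C4-O6 at the transition state, made without this reaction, came out 0.23 Å too short. The optimised saddle point itself has 1.98 Å for C4-N9 and 1.94 Å for C4-O6 at the transition state.

Which of the two bonds has come further there? One word on the yardstick: bond orders are Wiberg bond orders in the IAO basis, at B3LYP-D3(BJ)/def2-SVP. By that yardstick, at the transition state, C4-N9 is less advanced than C4-O6. As for where we stand along the path, the saddle point is central.

Now we turn to the energies, and we fix the convention: barriers are counted from the minimum at the reactant end of the path; unless something else is named they are given in electronic energy, in the gas phase, at ωB97M-V/def2-TZVP//B3LYP-D3(BJ)/def2-SVP.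

How high is the climb among the relatives? The anchor is a median barrier of the class of 52.5 kcal/mol in electronic energy above the minimum at the reactant end of the path. It is a median, a number of the class, and we keep it apart from our own reaction's barrier. Beside it stands a median reaction energy of the class of 21.4 kcal/mol in electronic energy.

How does the card do for our reaction? Here the class card's estimate of 52.5 kcal/mol for the barrier in electronic energy above the minimum at the reactant end of the path at ωB97M-V/def2-TZVP//B3LYP-D3(BJ)/def2-SVP in the gas phase, made without this reaction, came out 2.7 kcal/mol too low. How well does this way of estimating work over the set? The test returns a mean absolute error of 7.2 kcal/mol for the card's own estimate of the barrier in electronic energy (the median of the other members), each member left out in turn.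

Last, our reaction's own numbers. Between reactant and product we find a reaction energy of 14.4 kcal/mol in electronic energy between the minima at the two ends of the path at ωB97M-V/def2-TZVP//B3LYP-D3(BJ)/def2-SVP in the gas phase. For the climb itself, the calculation gives a barrier of 55.2 kcal/mol in electronic energy above the minimum at the reactant end of the path at ωB97M-V/def2-TZVP//B3LYP-D3(BJ)/def2-SVP in the gas phase.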